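What has to happen to the bonds in this step, and how high is its barrier: `C[CH:2]1OC(N)[C:1]1=O.[NH3:8]>>C[CH2:2]OC(N)[C:1](=O)[NH2:8]`?

Two bonds have to be made, C2-H8 and C1-N8, and two have to be broken, N8-H8 and C2-C1. The steps classed with this one are steps that start from two molecules, taken from a public data set and computed anew; they share one pattern of bonds with it: a carbon-hydrogen bond forms, a carbon-nitrogen bond forms, a carbon-carbon bond breaks and a hydrogen-nitrogen bond breaks. In the steps of one class the same bonds change and the same ones share an atom; the members have at most 10 non-hydrogen atoms.

Take the two molecules in turn. The ketone `C[CH:2]1OC(N)[C:1]1=O` is a ring of four atoms: one oxygen and three carbons. C1 is the carbonyl carbon of that ring, double-bonded to its oxygen and joined on one side to C2 and on the other to the ring carbon that bears an amino group and a hydrogen. C2 is joined to the ring oxygen and bears a methyl group and one hydrogen. The partner `[NH3:8]` is ammonia: N8 bears three hydrogens, and H8 is one of them. C2-C1 is a ring bond, so its loss opens the ring. H8 leaves N8 for C2, and N8 takes the place of C2 on C1. At the saddle point, C1, C2, H8 and N8 form a ring of four atoms. The product `C[CH2:2]OC(N)[C:1]([NH2:8])=O` is an open chain: C1 is now the carbon of a primary amide group, with N8 on it, and C2, with its new bond to the former H8, is the methylene carbon of an ethoxy group on the carbon that bears the amino group.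

The two barriers are taken from the separated molecules; one level serves throughout, B3LYP-D3(BJ)/def2-SVP, for geometries and harmonic frequencies too; free energies are for ideal gases at 1 atm each, 298.15 K; in this class two molecules meet at the saddle point. The Gibbs free energy of activation is the electronic barrier plus the changes in zero-point energy and thermal enthalpy, plus the entropy term, which is minus the temperature times the change in entropy. +10.2 kcal/mol: that is the correction of this step, whose barrier is 42.9 kcal/mol in electronic energy and 53.1 kcal/mol in free energy. Taken alone the entropy term amounts to +11.7 kcal/mol; joining two freely moving molecules into one unit at the saddle point trades translation and rotation for vibration. Over 88 counted steps of the class: a median correction of +9.7 kcal/mol, +8.3 kcal/mol to +11.2 kcal/mol for four in five; this step's correction lies inside that range. With only the electronic barrier of a further step in hand: add 9.7 kcal/mol, keep 1.5 kcal/mol as margin; at least four of five counted steps lay inside. For this step the sum is 52.6 kcal/mol, the computed barrier 53.1 kcal/mol: a gap of 0.5 kcal/mol, inside the margin. B3LYP-D3(BJ)/def2-SVP puts this step's electronic barrier too low: on the same geometries ωB97M-V/def2-TZVP gives 51.1 kcal/mol.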